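`C[C@:8]1(c2ccncc2)[CH2:3][O:7][C:2]1=O`

A methyl group and a pyridine ring sit on the same carbon, C8, in `C[C@:8]1(c2ccncc2)[CH2:3][O:7][C:2]1=O>>C[C:8](c1ccncc1)=[C:2]=O.[CH2:3]=[O:7]`. The step drawn here, read from left to right, is a [2+2] cycloreversion of a beta-lactone to a ketene and a carbonyl compound. The pyridine ring is joined to C8 through the ring carbon opposite its nitrogen. C8 has two further neighbours, the methylene carbon C3 and the carbonyl carbon C2. Its four groups are all different, and the drawing gives C8 a defined configuration. C3 bears two hydrogens and is bonded to the ring oxygen O7. O7 is bonded in turn to C2, and C2 carries the carbonyl oxygen outside the ring. The reactant `C[C@:8]1(c2ccncc2)[CH2:3][O:7][C:2]1=O` is thus a ring of four atoms, C8, C3, O7 and C2, with an ester group built into it. Two ring bonds break, C8-C3 and O7-C2, and these two lie opposite each other in the ring. The other two ring bonds, C8-C2 and C3-O7, stay in place, and each rises to a double bond. One molecule becomes two. C8-C2 rises to a double bond in the ketene `C[C:8](=[C:2]=O)c1ccncc1`, where C8 now bears the methyl group, the pyridine ring and the double bond to C2, and C2 bears that double bond and its carbonyl oxygen. C3-O7 rises to a double bond in formaldehyde `[CH2:3]=[O:7]`, where C3 keeps its two hydrogens. The pyridine nitrogen and the methyl group stand outside the bonds that change. The ketene as drawn carries no stereo mark at C8, which now has three neighbours. Gas phase, electronic energies, barriers from the reactant at its lowest located minimum; the geometries come from B3LYP-D3(BJ)/def2-SVP. This step's barrier is 57.0 kcal/mol at B3LYP-D3(BJ)/def2-SVP and 64.2 kcal/mol at ωB97M-V/def2-TZVP: it moves by +7.2 kcal/mol. The class's own record, 161 steps computed alike: a median move of +5.4 kcal/mol, eight of ten from +3.5 kcal/mol to +7.9 kcal/mol: this step lies inside that span. For a next step of this class computed alike: add the class's median to the barrier at B3LYP-D3(BJ)/def2-SVP and allow for 2.5 kcal/mol: so near the sum came to the barrier at ωB97M-V/def2-TZVP in eight of ten or more of these steps. Tried on this step: 62.4 kcal/mol expected, 64.2 kcal/mol found at ωB97M-V/def2-TZVP: off by 1.8 kcal/mol, inside the allowance.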